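In `Cl[C:9]#[N+:7][O-:5].O=C(c1ccco1)[CH:1]=[CH2:2]>>O=C(c1ccco1)[C@@H:1]1[C:9](Cl)=[N:7][O:5][CH2:2]1`, a chlorine atom sits on C9 of the nitrile oxide and a carbonyl group sits on C1 of the alkene. The step drawn here, read from left to right, is a 1,3-dipolar cycloaddition of a nitrile oxide to an alkene. One molecule on the left, `[O-:5][N+:7]#[C:9]Cl`, is drawn as a chain of chlorine, C9, N7 and O5, with a triple bond C9-N7, a positive formal charge on N7 and a negative formal charge on O5. The other molecule, `[CH2:2]=[CH:1]C(=O)c1ccco1`, is a ketone: its carbonyl carbon links the alkene carbon C1 to a furan ring, at the ring carbon next to the furan oxygen, and C2 is the methylene end of the double bond C1-C2. The right side holds a single molecule, `O=C(c1ccco1)[C@H:1]1[CH2:2][O:5][N:7]=[C:9]1Cl`, built around a five-membered ring of O5, N7, C9, C1 and C2. Two bonds are new there. C9-C1 joins the carbon bearing chlorine to the carbon bearing the carbonyl group. O5-C2 ends at the alkene carbon that carries no carbonyl group. C1-C2 drops to a single bond. C9-N7 is drawn as a double bond on this side, and the formal charges on N7 and O5 are gone. C1 is a stereocentre in the product, drawn with one configuration.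

Everything here is at B3LYP-D3(BJ)/def2-SVP in the gas phase, the geometries and harmonic frequencies too; in this class two molecules become one; both reaction energies are differences between the separate, relaxed molecules of the two sides, product side less reactant side; free energies are for ideal gases at 298.15 K, each species at 1 atm. This step's reaction energy is -51.3 kcal/mol in electronic energy and -33.0 kcal/mol in free energy: a correction of +18.3 kcal/mol. +15.9 kcal/mol is the entropy term by itself: two freely moving molecules have become one, which trades translation and rotation for vibration; the remaining +2.4 kcal/mol of the correction comes from zero-point energy and thermal enthalpy. Class aside, over 22,021 computed steps in which two molecules become one, none larger than 28 non-hydrogen atoms, +18.1 kcal/mol is the median correction, and from +16.1 kcal/mol to +19.7 kcal/mol lie four in five; for a step whose class is not counted, that gives: electronic reaction energy plus 18.1 kcal/mol, margin 2.0 kcal/mol. That count is mostly of cycloadditions, though, and a whole class of any kind can lie outside its margin, often at about 15 kcal/mol. Within the class, over 1,539 counted steps, the correction has its median at +17.3 kcal/mol; +15.4 kcal/mol to +18.5 kcal/mol holds four of five; this step lies inside that range. With the class known, add 17.3 kcal/mol to a further step's electronic reaction energy to get the one in free energy, with a margin of 1.9 kcal/mol (how far that range reaches from its median); the margins told here describe the correction's spread, not the reaction energy's accuracy. The coarser rule, worked on this step, gives -33.2 kcal/mol where the calculation has -33.0 kcal/mol: 0.2 kcal/mol apart, inside the coarser rule's margin of 2.0 kcal/mol. With the class known, -51.3 kcal/mol plus 17.3 kcal/mol comes to -34.0 kcal/mol, which leaves 1.0 kcal/mol to the computed -33.0 kcal/mol, inside the class's margin of 1.9 kcal/mol; the nearer estimate is the coarser one.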